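In `Cc1ccc([N:7]=[N+:9]=[N-:8])cc1.O=[N+]([O-])[CH:6]=[CH2:3]>>Cc1ccc([N:7]2[N:9]=[N:8][CH2:3][C@H:6]2[N+](=O)[O-])cc1` two bonds have to be made, N7-C6 and N8-C3. The step drawn here, read from left to right, is a 1,3-dipolar cycloaddition of an azide to an alkene. And what has to be broken? Nothing outright: N7-N9 drops to a single bond, and C6-C3 drops to a single bond. What are you looking at on the left? One molecule is an aryl azide: a benzene ring carries a methyl group and, para to it, a chain of three nitrogens. N7 is the nitrogen bonded to the benzene ring, N9 is the middle nitrogen with a formal positive charge, and N8 is the end nitrogen with a formal negative charge. The other molecule is nitroethene: C6 carries the nitro group and one hydrogen, and C3 is a methylene end. Can you read the pairing off the labels? The nitrogen with the aryl group meets the carbon with the nitro group, and the end nitrogen meets the methylene end. Now look at the right side. The new ring runs N7, N9, N8, C3, C6 and back to N7, with a double bond between N9 and N8 and no formal charge on either of them. The aryl group stands on N7, and C6 is drawn with a defined configuration. The geometries are those optimised in the gas phase, and a solvent model enters by single-point energies on them; barriers are heights above the separated molecules; barriers are told in electronic energy, at B3LYP-D3(BJ)/def2-SVP. In a conductor-like polarizable continuum model of acetonitrile this step's barrier is 10.8 kcal/mol; in the SMD (solvation model based on density) continuum model of acetonitrile it is 9.5 kcal/mol; that makes a shift of -1.3 kcal/mol. Across the 647 steps counted in this class, this change of model moves the barrier by -1.4 kcal/mol in the median; -1.7 kcal/mol to -1.0 kcal/mol covers eight of ten steps; this step is one of the counted; it lies within that span. If a further step of this class is in question, take 1.4 kcal/mol off its barrier in the conductor-like model of acetonitrile to estimate the one in the SMD model of acetonitrile, plus or minus 0.4 kcal/mol, the span's greatest distance from the median; the margin speaks of the shift alone and leaves open whether either model is right. This step's barrier by the rule is 10.8 kcal/mol less 1.4 kcal/mol, which is 9.4 kcal/mol; computed in the SMD model of acetonitrile, the barrier is 9.5 kcal/mol; the two lie 0.1 kcal/mol apart, inside the margin; had nothing been taken off, 1.3 kcal/mol would lie between the two.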